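The bonds that have to be made and broken stand in the labels of `CC(C)O[C:5]1=[CH:7][C@@H:2](C)[S:3](=O)(=O)[CH2:1]1>>CC(C)O[C:5](/[CH:7]=[CH:2]\C)=[CH2:1].O=[S:3]=O`: C2-S3 and C1-S3 break, C2-C7 rises to a double bond, C5-C1 rises to a double bond, and C7-C5 drops to a single bond. As drawn, from left to right, this step is a cheletropic loss of sulfur dioxide from a 3-sulfolene to a diene. The ring of the reactant holds five atoms, C1, C2, C5, C7 and S3, with a methyl group on C2 and an isopropoxy group on C5. S3 leaves with both of its oxygens, and the open chain that stays behind keeps those two groups.

How high does the saddle point of this step stand, what reaction energy goes with it, and how far do the two numbers differ from one level to another? The saddle point and the minima on both sides were optimised at B3LYP-D3(BJ)/def2-SVP, and every other level in this discussion is a single point on those structures. Unless something else is named, an energy here is an electronic energy at B3LYP-D3(BJ)/def2-SVP in the gas phase, and a barrier is counted from the reactant at its lowest located minimum. For the step, the calculation finds a barrier in electronic energy above the reactant at its lowest located minimum at B3LYP-D3(BJ)/def2-SVP in the gas phase that comes to 21.4 kcal/mol. Beside it stands a reaction energy in electronic energy between the separate, relaxed molecules of the two sides at B3LYP-D3(BJ)/def2-SVP in the gas phase that comes to 10.1 kcal/mol.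

The next level keeps the basis set and changes the method. The same structures now yield a barrier in electronic energy above the reactant at its lowest located minimum at PBE0-D3(BJ)/def2-SVP//B3LYP-D3(BJ)/def2-SVP in the gas phase that comes to 28.7 kcal/mol. In electronic energy in the gas phase, the change from B3LYP-D3(BJ)/def2-SVP to PBE0-D3(BJ)/def2-SVP//B3LYP-D3(BJ)/def2-SVP raises the barrier, counted from the reactant at its lowest located minimum, by 7.2 kcal/mol. Paired with that number is a reaction energy in electronic energy between the separate, relaxed molecules of the two sides at PBE0-D3(BJ)/def2-SVP//B3LYP-D3(BJ)/def2-SVP in the gas phase that comes to 21.4 kcal/mol.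

That basis set then serves a third time, under yet another method. Here the step meets a barrier in electronic energy above the reactant at its lowest located minimum at ωB97X-D/def2-SVP//B3LYP-D3(BJ)/def2-SVP in the gas phase that comes to 30.6 kcal/mol. In electronic energy in the gas phase, the change from B3LYP-D3(BJ)/def2-SVP to ωB97X-D/def2-SVP//B3LYP-D3(BJ)/def2-SVP raises the barrier, counted from the reactant at its lowest located minimum, by 9.2 kcal/mol. The two sides of the reaction show a reaction energy in electronic energy between the separate, relaxed molecules of the two sides at ωB97X-D/def2-SVP//B3LYP-D3(BJ)/def2-SVP in the gas phase that comes to 14.4 kcal/mol.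

What happens when the basis set changes and the method stays? A further single point on the same structures takes up that question. The calculation returns a barrier in electronic energy above the reactant at its lowest located minimum at ωB97X-D/def2-TZVP//B3LYP-D3(BJ)/def2-SVP in the gas phase that comes to 36.6 kcal/mol. In electronic energy in the gas phase, the change from B3LYP-D3(BJ)/def2-SVP to ωB97X-D/def2-TZVP//B3LYP-D3(BJ)/def2-SVP raises the barrier, counted from the reactant at its lowest located minimum, by 15.2 kcal/mol. The reaction itself comes out with a reaction energy in electronic energy between the separate, relaxed molecules of the two sides at ωB97X-D/def2-TZVP//B3LYP-D3(BJ)/def2-SVP in the gas phase that comes to 19.4 kcal/mol.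

The same basis set, under another method, comes next. This single point places the step at a barrier in electronic energy above the reactant at its lowest located minimum at ωB97M-V/def2-TZVP//B3LYP-D3(BJ)/def2-SVP in the gas phase that comes to 37.2 kcal/mol. In electronic energy in the gas phase, the change from B3LYP-D3(BJ)/def2-SVP to ωB97M-V/def2-TZVP//B3LYP-D3(BJ)/def2-SVP raises the barrier, counted from the reactant at its lowest located minimum, by 15.7 kcal/mol. Alongside it stands a reaction energy in electronic energy between the separate, relaxed molecules of the two sides at ωB97M-V/def2-TZVP//B3LYP-D3(BJ)/def2-SVP in the gas phase that comes to 20.0 kcal/mol.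

The last level has a method and a basis set of its own. Its single point yields a reaction energy in electronic energy between the separate, relaxed molecules of the two sides at M06-2X/6-311+G(d,p)//B3LYP-D3(BJ)/def2-SVP in the gas phase that comes to 16.6 kcal/mol. For the saddle point it yields a barrier in electronic energy above the reactant at its lowest located minimum at M06-2X/6-311+G(d,p)//B3LYP-D3(BJ)/def2-SVP in the gas phase that comes to 31.4 kcal/mol. In electronic energy in the gas phase, the change from B3LYP-D3(BJ)/def2-SVP to M06-2X/6-311+G(d,p)//B3LYP-D3(BJ)/def2-SVP raises the barrier, counted from the reactant at its lowest located minimum, by 9.9 kcal/mol.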